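The bonds to be made and broken are read off `[O-][C@H:2]([CH2:9][CH:5]=[CH2:6])[CH:3]=[CH2:4]>>[O-]/[CH:2]=[CH:3]\[CH2:4][CH2:6][CH:5]=[CH2:9]`: C6-C4 forms and C9-C2 breaks.

The step drawn here, read from left to right, is a Cope rearrangement.

What is the starting molecule? It is an alkoxide, an open chain of six carbons, C4, C3, C2, C9, C5 and C6, with C3-C4 and C6-C5 double. C2 is a stereocentre bearing the negatively charged oxygen and one hydrogen. C9 is a methylene between C2 and C5, and C4 and C6 are methylene ends.

What becomes of the double bonds? C3-C4 drops to a single bond, and C6-C5 drops to a single bond.

What is new in the product? C2-C3 rises to a double bond, and C2 now bears the charged oxygen of an enolate, with the oxygen and C4 cis across that bond as drawn. C5-C9 rises to a double bond, with C9 a methylene end.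

In this class one molecule passes through the saddle point; level, geometries and harmonic frequencies: B3LYP-D3(BJ)/def2-SVP, gas phase; both barriers count from the reactant at its lowest located minimum.

Zero-point energy is what a molecule's vibrations keep at absolute zero; a barrier takes in its change from starting point to saddle point.

-1.2 kcal/mol: that is the correction of this step, whose barrier is 6.8 kcal/mol in electronic energy and 5.6 kcal/mol with zero-point energy.

The class is counted over 506 steps: their median correction is -1.1 kcal/mol, and four in five of them fall between -1.5 kcal/mol and -0.5 kcal/mol; the step told here lies inside that range.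

With only the electronic barrier of a further step in hand: take off 1.1 kcal/mol, keep 0.6 kcal/mol as margin; at least four of five counted steps lay inside.

Tried on this step: 6.8 kcal/mol with 1.1 kcal/mol taken off comes to 5.7 kcal/mol; the calculation gives 5.6 kcal/mol: 0.1 kcal/mol off, inside the margin.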